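The first reaction: `C1C[C@H:2]([OH:8])[CH2:7]O1>>C(C[CH:2]=[O:8])O[CH3:7]`. The second reaction: `C=[c:12]1o[cH:1][c:11](N)[c:3]1=C>>C=[C:12]1O[CH:1]1[C:11](N)=[C:3]=C`.

I take the first reaction and read it atom by atom. Going in is `C1C[C@H:2]([OH:8])[CH2:7]O1`, a saturated ring of five atoms: four carbons and one oxygen. I walk round it. The ring oxygen is bonded to C7 on one side and to an unlabelled methylene on the other. Another unlabelled methylene links that one to C2. C2 is bonded to C7, and the circuit is complete. C2 bears the hydroxyl group, O8 with H8 on it, and one hydrogen of its own. The drawing marks C2 as a stereocentre. C7 is a plain ring methylene. All the other hydrogens sit on the ring carbons.

Now the changes, one at a time. C2-C7 breaks, and the ring opens at that point. O8-H8 breaks. C7-H8 forms, and the hydroxyl hydrogen ends on C7. O8-C2 rises to a double bond. That makes two bonds that break, one that forms and one that changes its order. I check the four atoms in play: C2, C7, H8 and O8. At the transition state they form a ring of four atoms. What stands at the end is an open chain, `C(C[CH:2]=[O:8])O[CH3:7]`. The stereocentre at C2 is gone. C2 is now an aldehyde carbon with O8 as its carbonyl oxygen. C7 is now a methyl group on the oxygen of the old ring. The two unlabelled methylenes still link that oxygen to the aldehyde carbon.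

Each barrier is counted from the minimum at the reactant end of the path; all stand at ωB97M-V/def2-TZVP on geometries from B3LYP-D3(BJ)/def2-SVP in the gas phase. Zero-point and thermal terms come from a frequency calculation at B3LYP-D3(BJ)/def2-SVP, at 298.15 K. The barrier of the first reaction, kind by kind, in kcal/mol: 87.3 (electronic energy), 82.4 (with zero-point energy), 82.3 (enthalpy), 82.5 (free energy, harmonic, 1 atm), 82.4 (free energy, low modes after Grimme, 1 M).

On to the second reaction, with the same reading. Going in is `C=[c:12]1o[cH:1][c:11](N)[c:3]1=C`, another ring of five atoms, again four carbons and one oxygen. I walk round this one too. The ring oxygen sits between C12 and C1. C1 bears one hydrogen and is bonded to C11. C11 bears the amino group and is bonded to C3. C3 is bonded to C12, and the circuit is complete. C12 and C3 each bear an exocyclic methylene group. Every hydrogen here sits on carbon or on the amino nitrogen.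

Now the changes. C12-C1 forms. C12-C3 breaks. Every hydrogen stays on its atom from start to end. The reacting atoms are C12, C1, C11 and C3, and at the transition state they too form a ring of four atoms. The old ring is gone. In its place stands a ring of three atoms: C12, the ring oxygen and C1. C12 keeps its exocyclic methylene, now on that ring. At the end C11-C3 is drawn as a double bond and C11-C1 as a single bond. C3 is then the centre of an allene, double-bonded to C11 and to its methylene carbon. The amino group stays on C11, and C11 links the allene to the ring of three atoms: the product is `C=[C:12]1O[CH:1]1[C:11](N)=[C:3]=C`.

The barrier of the second reaction, kind by kind, in kcal/mol: 91.7 (electronic energy), 88.4 (with zero-point energy), 88.6 (enthalpy), 88.2 (free energy, harmonic, 1 atm), 88.2 (free energy, low modes after Grimme, 1 M).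

Moving the standard state from 1 atm to 1 M leaves both free-energy barriers as they are: in each reaction one species goes in and one saddle point comes out. Apart from the standard state, the last step moves the first reaction's barrier by -0.1 and the second's by 0.0 kcal/mol: the low modes' treatment after Grimme.

Back to the drawings, both at once. Each starts from a ring of five atoms with one oxygen in it. Each loses that ring. The first reaction ends as an open chain with a carbonyl group at one end; the second reaction ends with a ring of three atoms and an allene. The ring of the first reaction is saturated, and the ring of the second reaction carries two exocyclic double bonds. A hydroxyl group sits on the ring in the first reaction and an amino group on the ring in the second reaction. In the first reaction a hydrogen changes its atom; in the second reaction each hydrogen stays on its atom. I put the ring opening and the ring contraction next to each other: one or more of the bonds that form or break in the first reaction end at a hydrogen atom, in the second reaction none does; both start from one molecule and end as one; the two are paired because their electronic barriers lie within 5.0 kcal/mol, their heavy atoms within three, they share no molecule and are not of one class.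

The second reaction's barrier is the higher in both: by 4.4 kcal/mol in electronic energy and by 5.8 kcal/mol in free energy (low modes after Grimme, 1 M), a gap wider by 1.4 kcal/mol. Step by step, the first reaction's barrier less the second's changes by -1.6 with zero-point energy, by -0.3 on the way to enthalpy, by +0.6 on the way to free energy and by -0.1 kcal/mol in the last step; a plus raises the first reaction's barrier against the second's. No other step moves the gap as far as zero-point energy does; that step leads in 74 of every 100 pairs of this kind (a hydrogen at the changing bonds in one reaction alone; both from one molecule to one) chosen as this one is, computed alike, in which one step leads at all; the parts of zero-point energy and of the step to free energy have opposite signs. Adding zero-point energy moves the first reaction's barrier by -4.9 and the second reaction's by -3.3 kcal/mol: the first reaction's step is the lower.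

O8-H8 sits in the hydroxyl group on C2, on the ring as drawn at the start.

Counted off the drawings, the first reaction has eight bonds to hydrogen at its start and the second seven. The first reaction has eight modes above 2,500 cm-1 in the reactant and seven at the saddle point; the second has seven and seven; in both the first count equals the number of bonds to hydrogen atoms; O8-H8, the one bond to hydrogen that breaks in the first reaction, stands beside one such mode that is missing at its saddle point; the second reaction has no bond to hydrogen that breaks and keeps every such mode. Of the two zero-point steps the modes above 2,500 cm-1 give -5.7 in the first reaction and -0.2 kcal/mol in the second, the lower in the first reaction; all other modes together give +0.8 in the first and -3.1 kcal/mol in the second. As in 79 of 100 pairs of this kind, the reaction with a hydrogen among the atoms whose bonds form or break has the lower zero-point step; this share is counted over all pairs of the kind, and asks only which zero-point step is the lower. The modes above 2,500 cm-1 are the stretches of the bonds to hydrogen; in the first reaction the hydrogen whose bond breaks has no such stretch at the saddle point, and that stretch's zero-point energy comes off the barrier; the modes above 2,500 cm-1 put 5.5 kcal/mol between the two zero-point steps, and all other modes together close 3.9 kcal/mol of that gap again.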